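What did the forecaster have in hand, and what was kept from it? It had the reactant `[H]/N=[C:5](\[O:8]C)[CH:2]=[C:4](C)C` and the product `C[O:8][C:4](C)(C)[CH:2]=[C:5]=N`, the list of bonds that change, and the level and medium of the calculation. It had no energy, no length and no bond order.

The structures say this much to anyone. The methoxy oxygen O8 is bonded to C5 in the reactant and to C4 in the product. C4-O8 forms and C5-O8 breaks. C4 carries two methyl groups, and C5 carries the nitrogen. Between them stands C2, bonded to both. C4-C2 drops to a single bond and C5-C2 rises to a double bond. The reacting atoms O8, C5, C2 and C4 form a ring of four atoms at the transition state. No bond to hydrogen takes part.

The forecaster reasoned that an alkoxy group shifting along three carbons would not have a smooth passage open to it. It expected the transition state to carry separated charge, with a methoxide-like fragment over an allyl-like cation. The forecaster thought that the two methyl groups would steady positive charge at C4 and that the nitrogen would do the same at C5. The forecaster argued that a strong bond from carbon to oxygen would have to be given up, and it therefore expected a costly barrier. The forecaster judged that the step would run against the energy, so it expected a late transition state. On the lengths, it expected both bonds to oxygen to be stretched, and it expected C4-O8 to be the shorter of the two.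

What has to be known before any of this can be weighed? To begin with, whether the path is as simple as drawn: the path has a single stage, and the saddle point has a single imaginary frequency of 544i cm-1.

How long is the new bond there? The optimised structure has a C4-O8 distance of 1.92 Å at the transition state, set against a C4-O8 distance of 1.42 Å at the product end of the path. The blind forecast of 1.98 Å for C4-O8 at the transition state was 0.06 Å too long, which counts as a hit.

And the bond that is given up? It starts from a C5-O8 distance of 1.37 Å at the reactant end of the path, and the saddle point shows a C5-O8 distance of 1.78 Å at the transition state. For this second length, the forecast of 2.10 Å for C5-O8 was 0.32 Å too long. Side by side, C5-O8 at the transition state, 1.78 Å, is shorter than C4-O8, 1.92 Å. The blind forecast that C4-O8 would be the shorter of the two does not hold.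

Lengths alone do not say how far a bond has come, so a measure of bonding is needed. A word on that measure: the bond orders are of Wiberg's kind, in the IAO basis and the charges are IAO charges, at B3LYP-D3(BJ)/def2-SVP. The oxygen is tied to both carbons, as seen in C4-O8 with a bond order of 0.44 at the transition state and C5-O8 with a bond order of 0.49. Counted as progress, C4-O8 has made 47% of its change in bond order, and C5-O8 has made 52% of its change in bond order. Over both, the two forming and breaking bonds have made 49% of their change in bond order on average. The carbon chain has C4-C2 with a bond order of 1.23 and C5-C2 with a bond order of 1.41. Where on the path does that place the saddle point? The blind forecast that the transition state would be late does not hold: this is a central transition state.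

What do the charges of the three atoms do? The calculation finds C4 with a charge of 0.06 e at the reactant end of the path and C4 with a charge of 0.27 e at the transition state. For the oxygen there is O8 with a charge of -0.34 e at the reactant end of the path and O8 with a charge of -0.42 e at the transition state. The imidate carbon is C5 with a charge of 0.33 e at the reactant end of the path and C5 with a charge of 0.31 e at the transition state.

The height remains, and a height needs a convention: what follows is electronic energy at ωB97M-V/def2-TZVP on geometries from B3LYP-D3(BJ)/def2-SVP in the gas phase wherever nothing else is named, with each barrier counted from the minimum at the reactant end of the path. The two ends of the path are separated by a reaction energy of 18.5 kcal/mol in electronic energy between the minima at the two ends of the path at ωB97M-V/def2-TZVP//B3LYP-D3(BJ)/def2-SVP in the gas phase. How high is the saddle point, and does the answer depend on the functional? On the same geometry one functional yields a 66.3 kcal/mol barrier in electronic energy above the minimum at the reactant end of the path at B3LYP-D3(BJ)/def2-SVP in the gas phase. Another yields a 71.4 kcal/mol barrier in electronic energy above the minimum at the reactant end of the path at M06-2X/def2-TZVP//B3LYP-D3(BJ)/def2-SVP in the gas phase. The third comes out as a 67.7 kcal/mol barrier in electronic energy above the minimum at the reactant end of the path at ωB97M-V/def2-TZVP//B3LYP-D3(BJ)/def2-SVP in the gas phase. The blind forecast of 42.0 kcal/mol for the barrier in electronic energy above the minimum at the reactant end of the path at ωB97M-V/def2-TZVP//B3LYP-D3(BJ)/def2-SVP in the gas phase was 25.7 kcal/mol too low.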